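Which number should I quote when someone asks how high the barrier of this step is?

Begin with the bonds, in the step as drawn: `O=[C:4]([N:9]=[N+:5]=[N-:1])[C:3]1(c2ccccc2)CC1>>[N:1]#[N:5].O=[C:4]=[N:9][C:3]1(c2ccccc2)CC1`. One new bond forms, C3-N9, and two bonds break, C3-C4 and N9-N5. C4-N9 rises to a double bond, and N5-N1 rises to a triple bond in the departing nitrogen molecule. C3 is the ring carbon that carries the phenyl group, and C4 keeps its oxygen, so C3 exchanges C4 for N9 as a neighbour. The step drawn here, read from left to right, is a Curtius rearrangement.

Your question now splits in two. Which kind of energy goes with the barrier, and how far does the number move from one kind to the next? From which point on the path does the count start?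

Any answer needs a reference, so let us fix one: barriers are counted from the reactant at its lowest located minimum; unless something else is named they are given in electronic energy, in the gas phase, at ωB97M-V/def2-TZVP//B3LYP-D3(BJ)/def2-SVP. On that footing, the step has a 30.6 kcal/mol barrier in electronic energy above the reactant at its lowest located minimum at ωB97M-V/def2-TZVP//B3LYP-D3(BJ)/def2-SVP in the gas phase.

Now take the kinds of energy one at a time. With zero-point energy, the same saddle point carries a 27.6 kcal/mol barrier in electronic energy with zero-point energy above the reactant at its lowest located minimum at ωB97M-V/def2-TZVP//B3LYP-D3(BJ)/def2-SVP in the gas phase. Moving on to enthalpy, the step shows a 28.1 kcal/mol barrier in enthalpy above the reactant at its lowest located minimum at ωB97M-V/def2-TZVP//B3LYP-D3(BJ)/def2-SVP in the gas phase. The free energy comes next, with a 27.0 kcal/mol barrier in free energy (harmonic, 1 atm) above the reactant at its lowest located minimum at ωB97M-V/def2-TZVP//B3LYP-D3(BJ)/def2-SVP in the gas phase. Read as a shift alone, going from electronic energy to free energy (harmonic, 1 atm) at B3LYP-D3(BJ)/def2-SVP in the gas phase lowers the barrier, counted from the reactant at its lowest located minimum, by 3.6 kcal/mol. Treating the low modes after Grimme brings a 27.0 kcal/mol barrier in free energy (low modes after Grimme, 1 atm) above the reactant at its lowest located minimum at ωB97M-V/def2-TZVP//B3LYP-D3(BJ)/def2-SVP in the gas phase.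

One choice remains for a free energy. The standard state is the reference concentration at which every species of a free energy is taken to be present, for dissolved molecules a fixed number of moles per litre. The first free energy on that reference is a 27.0 kcal/mol barrier in free energy (harmonic, 1 M) above the reactant at its lowest located minimum at ωB97M-V/def2-TZVP//B3LYP-D3(BJ)/def2-SVP in the gas phase. The second is a 27.0 kcal/mol barrier in free energy (low modes after Grimme, 1 M) above the reactant at its lowest located minimum at ωB97M-V/def2-TZVP//B3LYP-D3(BJ)/def2-SVP in the gas phase.

That leaves the starting point of the count. Everything so far starts from the reactant at its lowest located minimum. The path itself has a minimum at its reactant end, and that is a starting point of its own. Counted from there, the saddle point stands at a 29.3 kcal/mol barrier in electronic energy above the minimum at the reactant end of the path at ωB97M-V/def2-TZVP//B3LYP-D3(BJ)/def2-SVP in the gas phase.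

Last comes where the step leads. The path has a reaction energy in electronic energy between the minima at the two ends of the path at B3LYP-D3(BJ)/def2-SVP in the gas phase that comes to -44.8 kcal/mol. It also has a reaction energy in electronic energy between the minima at the two ends of the path at ωB97M-V/def2-TZVP//B3LYP-D3(BJ)/def2-SVP in the gas phase that comes to -52.9 kcal/mol.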